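The forecaster pictured the left side of `CC(=O)[N-:8]/[N+:9](C)=[N:4]/C.N#C[C:7]#[C:5]C#N>>CC(=O)[N:8]1[N:9](C)[N:4](C)[C:7](C#N)=[C:5]1C#N` as a chain of three nitrogens, with N8 and N4 as its ends and N9 in the middle.

The step drawn here, read from left to right, is a 1,3-dipolar cycloaddition of an azimine to an alkyne. Partner A is `C/[N:4]=[N+:9](\C)[N-:8]C(C)=O`, which bears N4, N8 and N9, and partner B is `N#C[C:7]#[C:5]C#N`, which bears C5 and C7. What can be read off the drawing comes before any estimate. In partner A, N8 carries the acetyl group and the formal negative charge, N9 carries a methyl group and the formal positive charge, and N4 carries the other methyl group. In partner B, C5 and C7 are joined by the triple bond, and each of them carries a cyano group. Two bonds form, N4-C7 and N8-C5, and they close a ring of five atoms. The product keeps a carbon-carbon double bond that bears both cyano groups, and the N4-N9 double bond drops to a single bond.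

What has to be known next? Three things: how high the step climbs, how long the new bonds are at the transition state, and how far they have come there. The forecaster reasoned that partner A would be electron-rich and that partner B would be heavily depleted by its two cyano groups. It expected donation from a filled orbital of partner A into the empty orbital of partner B, and it expected a low barrier from that match. The forecaster judged the ring closure strongly exothermic, so it expected an early transition state with both forming bonds still long. The forecaster reasoned that the symmetric partner B would leave any unevenness between the new bonds to partner A. The acetyl group should draw the negative charge of N8 into its carbonyl and leave N8 a less available donor. The forecaster thought that the methylated nitrogen N4 would have the larger lone-pair share in the frontier orbital. It expected N4-C7 to be the shorter bond at the transition state and N8-C5 to be the longer one.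

Before any height can be weighed, its terms must be fixed: what follows is electronic energy at ωB97M-V/def2-TZVP on geometries from B3LYP-D3(BJ)/def2-SVP in the gas phase, with each barrier counted from the separated molecules, wherever nothing else is named. How high, then, is the climb? The calculation gives a 6.0 kcal/mol barrier at ωB97M-V/def2-TZVP//B3LYP-D3(BJ)/def2-SVP in the gas phase, in electronic energy, above the separated molecules. The blind forecast of 10.0 kcal/mol for the barrier in electronic energy above the separated molecules at ωB97M-V/def2-TZVP//B3LYP-D3(BJ)/def2-SVP in the gas phase proved 4.0 kcal/mol too high. And where does the path finish? Its far side comes out at a -65.3 kcal/mol reaction energy at ωB97M-V/def2-TZVP//B3LYP-D3(BJ)/def2-SVP in the gas phase, in electronic energy, between the separate, relaxed molecules of the two sides.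

Two further quantities describe the transition state: what each partner pays in distortion, and what the distorted pair gets back in interaction. The electronic distortion energy of partner B at B3LYP-D3(BJ)/def2-SVP in the gas phase, 16.6 kcal/mol, is larger than that of partner A, 6.1 kcal/mol. Against those two costs stands an electronic interaction energy of -22.1 kcal/mol between the two distorted partners at the transition state at B3LYP-D3(BJ)/def2-SVP in the gas phase.

What marks this structure as a transition state in the first place? The optimised structure carries a single imaginary frequency of 246i cm-1. Along the path the bonds change in one stage. In the motion across the saddle point, N4-C7 makes up 54% of the stretching of the two forming bonds in the imaginary mode, and N8-C5 makes up 46% of the stretching of the two forming bonds in the imaginary mode.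

Now the lengths, taken one bond at a time. The computed saddle point has N4-C7 measuring 2.17 Å at the transition state. The forecast of 2.20 Å for N4-C7 proved 0.03 Å too long, which counts as a hit. For the other new bond the same structure has N8-C5 measuring 2.09 Å. The forecast of 2.42 Å for N8-C5 proved 0.33 Å too long. The guess that N4-C7 would be the shorter of the two new bonds did not hold. For comparison, the path closes with N4-C7 measuring 1.41 Å at the product end of the path and N8-C5 measuring 1.41 Å.

A length alone leaves open how much bonding is present, and answering that needs a definition: charges are IAO charges and bond orders are Wiberg bond orders in the IAO basis, at B3LYP-D3(BJ)/def2-SVP. The two new bonds stand at an N4-C7 bond order of 0.30 at the transition state and an N8-C5 bond order of 0.34. What of the bonds already present in the partners? Here the calculation has a C7-C5 bond order of 2.16, an N4-N9 bond order of 1.42 and an N9-N8 bond order of 1.24. How far have the new bonds come? N4-C7 stands at 27% of its change in bond order, and N8-C5 stands at 31% of its change in bond order. On average the two forming bonds stand at 29% of their change in bond order. The blind forecast that the transition state would be early holds: the transition state is early.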